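`C=C(C)[CH:6](N)[NH2:5].N=[C:4]=[NH:8]`

As drawn, the reacting carbon C6 of `C=C(C)[CH:6](N)[NH2:5]` carries four things: the hydrogen H6, an isopropenyl group, an unlabelled amino group, and the nitrogen N5, which in turn carries H5. The second molecule, `N=[C:4]=[NH:8]`, is a chain of three heavy atoms in which the central carbon C4 is doubly bonded to a nitrogen on either side; one of these is N8. The products are `[H]/[N:5]=[C:6](\N)C(=C)C` and `[H]/N=[CH:4]/[NH2:8]`. Comparing the two sides of the equation shows what has to happen. C6-H6 breaks and C4-H6 forms, so one hydrogen passes from carbon to carbon. H5-N5 breaks and N8-H5 forms, so the other hydrogen passes from nitrogen to nitrogen. C6-N5 rises to a double bond, and C4-N8 drops to a single bond. The atoms C6, H6, C4, N8, H5 and N5 form a ring of six atoms at the transition state.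

What would one anticipate from the structures alone? The forecaster reasoned that H6 should leave easily as a hydride, since the two nitrogen atoms and the alkenyl group on C6 would steady the positive charge left there. It thought that C4 would accept this hydride readily and that N8 would be the natural site for the proton. The forecaster argued that moving two strong bonds around a ring should nevertheless be costly, and its guessed barrier was set accordingly. On the sequence, the forecaster judged N8 basic and H5 the more acidic hydrogen, so it expected N8-H5 to change before C4-H6. The forecaster assumed that an ion pair could not persist as an intermediate in the gas phase, so the path should run in one stage. The transition state was expected to be central.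

Two conventions are needed for what follows. For the energies, the level is B3LYP-D3(BJ)/def2-SVP in the gas phase and the energies are given in electronic energy, unless something else is named; a barrier is counted from the complex of the two partners. For the bonds, the bond orders are of Wiberg's kind, in the IAO basis and the charges are IAO charges.

The path can now be followed from the reactant end, with attention to where the two hydrogens stand relative to their old and new partners. At the start, 2% into the stretch of the path in which the bonds change, the electronic energy at B3LYP-D3(BJ)/def2-SVP in the gas phase stands at 14.2 kcal/mol above the complex of the two partners; C4-H6 is 1.81 Å long (bond order 0.06), N8-H5 is 2.02 Å long (0.05), C6-H6 is 1.10 Å long (0.86), H5-N5 is 1.02 Å long (0.88).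

The next thing to look at is the top of the profile, and again the four bonds to H6 and H5. There, 51% into that stretch the energy stands at 30.8 kcal/mol; C4-H6 is 1.27 Å long (bond order 0.54), N8-H5 is 1.78 Å long (0.14), C6-H6 is 1.45 Å long (0.36), H5-N5 is 1.06 Å long (0.76). The location of the saddle point itself is given separately: the transition state comes at 49% of the stretch of the path in which the bonds change.

How do the two transfers relate to each other over the whole path? For the carbon-bound hydrogen, C4-H6 reaches half of its change at 48% of that stretch. For the nitrogen-bound hydrogen, N8-H5 reaches half of its change at 81% of that stretch. Regarding the sequence, the blind forecast that N8-H5 would change before C4-H6 along the path does not hold: along the path N8-H5 lags behind C4-H6. The forecast that the path would run in one stage holds: the path has a single stage. As to where the saddle point lies, the forecast that the transition state would be central does not hold: judged by how far the bond changes have come, the transition state is early.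

What remains is the height of the climb. The geometry's own level yields a barrier in electronic energy above the complex of the two partners at B3LYP-D3(BJ)/def2-SVP in the gas phase that comes to 30.8 kcal/mol. Single points on the same geometries yield a barrier in electronic energy above the complex of the two partners at ωB97M-V/def2-TZVP//B3LYP-D3(BJ)/def2-SVP in the gas phase that comes to 41.1 kcal/mol. For the height, the blind forecast of 28.0 kcal/mol for the barrier in electronic energy above the complex of the two partners at B3LYP-D3(BJ)/def2-SVP in the gas phase was 2.8 kcal/mol too low.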